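Exam question: for the step `C(=O)c1c[c:7]c(c(c1)OC)N(C(=O)Nc1ncc(C#N)nc1)C[CH:2]=[CH2:8]>>N#Cc1ncc(NC(=O)N2c3[c:7](cc(C=O)cc3OC)[C@@H:2](C2)[CH2:8])nc1`, how long is the forming bond at the transition state, and how high does the barrier lie?

C7 is the radical carbon of the benzene ring, and it sits next to the ring carbon that bears the nitrogen. That nitrogen carries the allyl group and the urea carbonyl, and the ring carbon on its other side bears the methoxy group. C2 is the internal alkene carbon of the allyl group, and C8 is its terminal methylene. The bond C2-C7 forms and C8-C2 turns into a single bond, which leaves the radical on C8. The step is an attack of an aryl radical on an allyl group that makes a five-membered ring.

The forecaster reasoned that an aryl radical with its unpaired electron in an in-plane orbital should be very reactive. It reasoned that the new carbon-carbon bond should be much stronger than the alkene pi bond lost. It concluded that this should give an early transition state with a long forming bond. The forecaster pictured a twisted aryl ring lifting the allyl group to where the radical orbital could reach the alkene after some rotation. The forecaster expected the closing ring to cost some electronic energy, and it expected reorganising the open tether to cost some too. It also expected that freezing rotations about the tether would add to the free energy barrier.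

The alkene unit has a C8-C2 distance of 1.32 Å at the path's reactant end. The calculation returns a C2-C7 separation of 2.30 Å in the transition state, beside a C8-C2 length of 1.35 Å in the transition state. The guess of 2.33 Å for C2-C7 is 0.03 Å longer than the calculated value. The new bond shows C2-C7 measuring 1.52 Å at the path's product end, beside C8-C2 measuring 1.48 Å at the end of the path.

The neural network potential OrbMol v2 provided the energies and geometries. For the energies, gas-phase free energy (298 K and 1 atm, low modes after Grimme) is meant, counted from the path's first minimum. The answer to the second part is a barrier of 3.8 kcal/mol. As to that height, the blind forecast of 7.0 kcal/mol for the barrier lies 3.2 kcal/mol over the calculated value. Next comes a -32.7 kcal/mol reaction energy, from one end of the path to the other. The path began from a single initial conformer. The potential was fitted to ωB97M-V with def2-TZVPD.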